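Student: In `C[C:3]1=[CH:7][C:4]2(C)C(C[C:6]2=O)O1>>C[C:3]12OC(C[C:6]1=O)[C:4](C)=[CH:7]2`, how does the carbonyl carbon travel from one end of the allyl unit to the other, and how high is the climb?

Let us start with what the drawing shows. In the reactant `C[C:3]1=[CH:7][C:4]2(C)[C:6](=O)CC2O1` the carbonyl carbon C6 belongs to a four-membered ketone ring. Its neighbour C4 is a quaternary carbon that carries a methyl group and is shared with a five-membered ring containing oxygen. C4 is joined to C7, and C7 is doubly bonded to C3, which bears a methyl group and the ring oxygen. In the product `C[C:4]1=[CH:7][C:3]2(C)OC1C[C:6]2=O` C6 sits on C3. So C3-C6 forms and C6-C4 breaks. C4-C7 rises to a double bond, while C3-C7 drops to a single bond. At the transition state the reacting atoms C3, C7, C4 and C6 make a ring of four atoms.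

What would one expect from the structures alone? A forecaster reasoned that the bond from C6 to C4 should be the weakest link, since it is part of the small ring. It reasoned that its rupture would leave an acyl-type centre at C6 and an allylic centre spread over C4, C7 and C3, which it thought to be supported by the oxygen and the methyl groups. The forecaster thought that nothing like this would be won by making the new bond first. It therefore expected rupture first, then a region where C6 would hover over the allyl unit, then closure, so that the path would run in two stages through one saddle. For the height, the forecaster reasoned that the cost should be that of homolysing such a bond, offset by the relief of the small ring and by the support of the allylic centre. The forecaster judged that the saddle would look like neither end, and so it guessed a central position.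

Now we walk along the computed path. Two conventions are needed beforehand: unless something else is named, an energy here is an electronic energy at B3LYP-D3(BJ)/def2-SVP in the gas phase, and a barrier is counted from the minimum at the reactant end of the path; and by bond order is meant the Wiberg bond order in the IAO basis, by charge the IAO charge.

Look at the two bonds of C6 near the reactant end of the stretch: 3% into the stretch of the path in which the bonds change, the electronic energy at B3LYP-D3(BJ)/def2-SVP in the gas phase stands at 19.2 kcal/mol above the minimum at the reactant end of the path; C3-C6 is 2.70 Å long (bond order 0.04), C6-C4 is 1.64 Å long (0.84).

Next, watch the same two distances in the middle of the stretch, where C6 stands between its old and its new partner: 50% into that stretch the energy stands at 51.6 kcal/mol; C3-C6 is 2.23 Å long (bond order 0.30), C6-C4 is 2.17 Å long (0.27).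

Where is the top? The transition state lies at 45% of the stretch of the path in which the bonds change. The calculation finds there a 52.6 kcal/mol barrier in electronic energy above the minimum at the reactant end of the path at B3LYP-D3(BJ)/def2-SVP in the gas phase. A single-point energy on the same geometries yields a 57.4 kcal/mol barrier in electronic energy above the minimum at the reactant end of the path at ωB97M-V/def2-TZVP//B3LYP-D3(BJ)/def2-SVP in the gas phase.

On the height, then: the blind forecast of 31.0 kcal/mol for the barrier in electronic energy above the minimum at the reactant end of the path at B3LYP-D3(BJ)/def2-SVP in the gas phase was 21.6 kcal/mol too low.

Do the two bonds of C6 change one after the other? The blind forecast that C6-C4 would change before C3-C6 along the path holds: along the path C3-C6 lags behind C6-C4.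

As for where the saddle sits, the forecast that the transition state would be central holds: judged by how far the bond changes have come, the transition state is central.

The forecast that the path would run in two stages does not hold: the path has a single stage.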